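`CC(=O)OC[C:9]([C-:5](C#N)[N+:6](C)=[CH2:3])=[O:2]>>CC(=O)OC[C:9]1=[C:5](C#N)[N:6](C)[CH2:3][O:2]1`

`C[N+:6](=[CH2:3])[C-:5](C#N)[CH:9]=[O:2]>>C[N:6]1[CH2:3][O:2][CH:9]=[C:5]1C#N`

Taken from left to right as drawn, each of the two reactions is a ring closure of an acyl azomethine ylide to a 4-oxazoline.

The two structures differ at one place: C9 bears an acetoxymethyl group in the acetoxymethyl member and a hydrogen atom in the hydrogen member. On the left-hand side of each reaction stands an open-chain ylide, with a formal positive charge on N6 and a formal negative charge on C5; C9 is bonded to C5 and carries a double bond to O2, and N6 carries a double bond to the methylene carbon C3. On the right-hand side stands a molecule with no formal charges and one five-membered ring. The ring consists of O2, C3, N6, C5 and C9. In both members the same bonds differ between the two sides. C3-O2 forms and is the one new connection between atoms; no connection is lost. C5-C9 rises to a double bond, while N6-C3 and C9-O2 each drop to a single bond. The changed group sits directly on C9, an atom whose bonds change, on both sides: on the left on the carbonyl carbon, on the right on a ring atom bonded to O2 and C5. In the acetoxymethyl member it is joined to C9 through its methylene carbon, and its ester part lies further off.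

The four numbers rest on the structures optimised at B3LYP-D3(BJ)/def2-SVP, on which the harmonic frequencies are computed at the same level; two reaction energies within 1.0 kcal/mol of each other are too close to call; otherwise the more negative one is named as the lower; only the kind of energy changes; level and medium stay B3LYP-D3(BJ)/def2-SVP and the gas phase; right-hand side less left-hand side, taken between the reactant and the product, each at its lowest located minimum: that is either member's reaction energy; the conditions behind a free energy are an ideal gas at 1 atm for each molecule, and 298.15 K.

In electronic energy, -3.0 kcal/mol is computed as the reaction energy of the acetoxymethyl member, -0.3 kcal/mol as that of the hydrogen member; the two differ by 2.7 kcal/mol, with the acetoxymethyl member the lower.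

The acetoxymethyl member has a reaction energy of -1.5 kcal/mol in free energy, the hydrogen member one of 1.2 kcal/mol: a difference of 2.7 kcal/mol, and the acetoxymethyl member lies lower.

The difference, the hydrogen member's reaction energy less the acetoxymethyl member's, is itself a reaction energy: that of a formal exchange, the hydrogen member's reaction run forwards and the acetoxymethyl member's run backwards.

From electronic energy to free energy, +1.5 kcal/mol is the shift of the acetoxymethyl member's reaction energy and +1.5 kcal/mol that of the hydrogen member's: the difference stays at +2.7 kcal/mol, the same to the tenth.

For this class the count runs over 30 pairs, which draw on 33 reactions: by size, reaction energies shift by 1.3 kcal/mol in the median and differences change by 0.2 kcal/mol; eight in ten differences change by no more than 0.6 kcal/mol; of 23 pairs with a lower member in electronic energy, that member is still the lower in free energy in 22, the other one in none, and the call is too close in 1; this pair was itself counted for the class.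

Looking ahead to the next pair of this class, take the difference in free energy to be its value in electronic energy: within 0.6 kcal/mol of that value eight times out of ten; the lower member stays the lower in 22 of 23 pairs that can be ranked; single reaction energies are shifted at least twice as much, 1.3 kcal/mol against 0.2 kcal/mol in the median; whether the harmonic treatment is right in itself, these counts do not say.

The rule holds exactly here: the difference is the same to the tenth at both settings; the acetoxymethyl member stays the lower member, in electronic energy and in free energy.

How often such an estimate holds was counted on some computed cases of the class; for further cases it may hold less often.

The electronic reaction energies are better taken from ωB97M-V/def2-TZVP, which on the same geometries gives -9.6 kcal/mol for the acetoxymethyl member and -7.3 kcal/mol for the hydrogen member. In free energy that makes -5.8 kcal/mol for the hydrogen member, which is downhill, not uphill.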